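Note to self on one saddle point and the several numbers that all get called its barrier. Left side of the step: `CCC[C:8]1=[CH:4][CH2:9][N:6]1C(C)=O`. The molecule holds a four-membered ring with one double bond inside it. N6 carries the acetyl group, C8 carries the propyl chain, C4 carries one hydrogen and C9 is a methylene carbon. C9 is bonded to both C4 and N6, and C8 is bonded to N6 and double-bonded to C4. Right side of the step: `CCC/[C:8]([CH:4]=[CH2:9])=[N:6]\C(C)=O`. The acetyl group stays on N6 and the propyl chain stays on C8. Holding the two drawings against each other, N6-C9 breaks, N6-C8 rises to a double bond, C4-C9 rises to a double bond, and C8-C4 drops to a single bond. The step drawn here, read from left to right, is a ring opening of N-acyl-2-azetines to N-acyl-1-azadienes.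

How high is the saddle point above this reactant? Which kind of energy is meant when someone quotes the barrier, and from which starting point is it counted?

For these notes, energies are given in electronic energy at ωB97M-V/def2-TZVP//B3LYP-D3(BJ)/def2-SVP in the gas phase and a barrier is counted from the reactant at its lowest located minimum, unless something else is named. The saddle point comes with a barrier of 37.6 kcal/mol in electronic energy above the reactant at its lowest located minimum at ωB97M-V/def2-TZVP//B3LYP-D3(BJ)/def2-SVP in the gas phase.

Now go through the kinds of energy one at a time. Zero-point energy is the vibrational energy that a molecule keeps even in its lowest vibrational state. With that term included, the calculation has a barrier of 35.8 kcal/mol in electronic energy with zero-point energy above the reactant at its lowest located minimum at ωB97M-V/def2-TZVP//B3LYP-D3(BJ)/def2-SVP in the gas phase. As a shift on its own, at B3LYP-D3(BJ)/def2-SVP in the gas phase, electronic energy with zero-point energy in place of electronic energy lowers the barrier, counted from the reactant at its lowest located minimum, by 1.8 kcal/mol. Enthalpy is the next entry, with a barrier of 35.7 kcal/mol in enthalpy above the reactant at its lowest located minimum at ωB97M-V/def2-TZVP//B3LYP-D3(BJ)/def2-SVP in the gas phase. Free energy in the harmonic treatment gives a barrier of 36.0 kcal/mol in free energy (harmonic, 1 atm) above the reactant at its lowest located minimum at ωB97M-V/def2-TZVP//B3LYP-D3(BJ)/def2-SVP in the gas phase. Handling the low modes by Grimme's treatment gives a barrier of 35.8 kcal/mol in free energy (low modes after Grimme, 1 atm) above the reactant at its lowest located minimum at ωB97M-V/def2-TZVP//B3LYP-D3(BJ)/def2-SVP in the gas phase.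

What does the standard state do? Harmonic free energy in the other standard state comes to a barrier of 36.0 kcal/mol in free energy (harmonic, 1 M) above the reactant at its lowest located minimum at ωB97M-V/def2-TZVP//B3LYP-D3(BJ)/def2-SVP in the gas phase. The Grimme treatment in that standard state comes to a barrier of 35.8 kcal/mol in free energy (low modes after Grimme, 1 M) above the reactant at its lowest located minimum at ωB97M-V/def2-TZVP//B3LYP-D3(BJ)/def2-SVP in the gas phase.

Now the starting point of the count. This step has one reactant molecule, so there are no separated partners and no complex to weigh against each other. The reactant end of the path itself is a starting point of its own. From that end, the calculation places a barrier of 37.5 kcal/mol in electronic energy above the minimum at the reactant end of the path at ωB97M-V/def2-TZVP//B3LYP-D3(BJ)/def2-SVP in the gas phase.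

Where does the step lead? The step has a -7.6 kcal/mol reaction energy in electronic energy between the minima at the two ends of the path at ωB97M-V/def2-TZVP//B3LYP-D3(BJ)/def2-SVP in the gas phase. The path also shows a -8.0 kcal/mol reaction energy in electronic energy between the minima at the two ends of the path at B3LYP-D3(BJ)/def2-SVP in the gas phase.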